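Start with what sits at the reacting atoms in the drawing: `O=[C:2]=[CH:7]Cl.C1CO[CH:1]=[CH:4]C1>>O=[C:2]1[C@H:7](Cl)[C@H:4]2CCCO[C@@H:1]12`. As drawn, from left to right, this step is a [2+2] cycloaddition of a ketene with an alkene to a cyclobutanone. One molecule is chloroketene, a chain of oxygen, C2 and C7: C2 is double-bonded to both neighbours and carries nothing else, and C7 carries a chlorine and one hydrogen. The other molecule is a cyclic enol ether, a six-membered ring of five carbons and one oxygen, with its one double bond at C1-C4. C1 carries the ring oxygen and one hydrogen; C4 carries a ring methylene and one hydrogen. Two bonds form, C7-C4 and C2-C1. C7-C2 drops to a single bond, and C1-C4 drops to a single bond. In the product, C1, C2, C4 and C7 make up a four-membered ring, fused to the six-membered ring along C1-C4. The ketone carbon C2 has C7 with its chlorine on one side and C1 with the ring oxygen on the other. C1, C4 and C7 are drawn as stereocentres, each with one hydrogen. Every barrier is taken from the separated molecules; the level is B3LYP-D3(BJ)/def2-SVP throughout, and the kind of energy is electronic; no structure was relaxed in a solvent model: each such model acts on the gas-phase geometries as they are. For this step the calculation gives a barrier of 18.1 kcal/mol in the gas phase and of 12.8 kcal/mol in a conductor-like polarizable continuum model of acetonitrile, and the shift is -5.3 kcal/mol. With 72 steps of this class counted, this change of medium moves the barrier by -3.5 kcal/mol in the median; -5.8 kcal/mol to -1.8 kcal/mol covers eight of ten steps; this step is one of the counted; it lies within that span. If a further step of this class is in question, to get the barrier in the conductor-like model of acetonitrile, take 3.5 kcal/mol off the one in the gas phase, plus or minus 2.3 kcal/mol, the span's greatest distance from the median; the margin is on the shift alone, not on how true the continuum model is; at 2.3 kcal/mol the margin is over half of the median's 3.5 kcal/mol: the rule says which way the barrier shifts rather than how far. Taking this step as the case, 18.1 kcal/mol less 3.5 kcal/mol is 14.6 kcal/mol; the barrier computed in the conductor-like model of acetonitrile is 12.8 kcal/mol; the two lie 1.8 kcal/mol apart, inside the margin; had nothing been taken off, 5.3 kcal/mol would lie between the two.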